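How much of a barrier stands between this radical and its new ring? The step as drawn is `O(C)c1c(OC)cc(cc1OC)N1[C@H](c2ccc(OC)c([c:5]2)OC[CH:3]=[CH2:8])C(C1=O)=C>>C=C1[C@@H](c2ccc(c3OC[C@@H:3]([CH2:8])[c:5]32)OC)N(C1=O)c1cc(c(OC)c(OC)c1)OC`. In kind, the step is a closure of a five-membered ring by an aryl radical on an allyl group.

On the left, C5 is the arene carbon with the open valence. One neighbour of C5 carries the allyl ether oxygen, and the other neighbour carries the four-membered ring with its amide carbonyl and exocyclic methylene. In the allyl group, C3 is the inner alkene carbon and C8 the terminal methylene. Reading across the arrow, one bond forms, C3-C5, and C8-C3 becomes single. In the product, C8 carries the unpaired electron and C3 is a new stereocentre. The trimethoxyphenyl group on nitrogen, the methoxy group on the arene and the four-membered ring are drawn the same on both sides.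

Two questions are open on the geometry. How far apart are C3 and C5 in the transition structure? And how much has the alkene bond stretched there? The reactant has C8-C3 of length 1.32 Å at the path's start. At the saddle point the calculation shows C3-C5 of length 2.40 Å at the transition state, alongside C8-C3 at 1.34 Å in the transition state. The product has C3-C5 at 1.53 Å at the path's product end and C8-C3 at 1.49 Å at the path's end.

Now for the cost. From here on, the zero is the path's first minimum, in gas-phase electronic energy. A neural network potential named OrbMol v2 produced both energies and geometries. How high is the step, then? The calculation yields a 1.7 kcal/mol barrier. And where does the step come out once the ring is closed? The closed ring comes with a -35.1 kcal/mol reaction energy, between the minima at either end. The path was followed from a single initial conformer. The potential was fitted to ωB97M-V/def2-TZVPD.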